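`C[C@@H:2]([CH3:7])[Se@@:5](c1ccc(F)cc1)=[O:6]`

At the reactant end of the path, selenium Se5 carries three groups: the oxygen O6 through a double bond, a fluorophenyl ring, and the secondary carbon C2. C2 bears, besides its own hydrogen, two methyl groups, and one of these is the carbon C7 with its hydrogen H7. The reaction as drawn is `C[C@@H:2]([CH3:7])[Se@@:5](c1ccc(F)cc1)=[O:6]>>C[CH:2]=[CH2:7].Fc1ccc([Se:5][OH:6])cc1`. As drawn, from left to right, this step is a selenoxide syn elimination. Comparing the two sides of the arrow, H7-O6 forms, H7-C7 breaks and C2-Se5 breaks. Se5-O6 drops to a single bond, and C7-C2 rises to a double bond, so the three carbons leave as an alkene with C2 and C7 as its double-bonded pair. Selenium keeps the ring and stays bonded to O6, which now carries the former H7, so the second product is a selenium compound with a hydroxyl group. The oxygen that takes up H7 is the one bound to the selenium that gives up C2, and C7 stands next to C2.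

For the energies, barriers are counted from the minimum at the reactant end of the path; unless something else is named they are given in electronic energy, in the gas phase, at B3LYP-D3(BJ)/def2-SVP. For the bonds, by bond order is meant the Wiberg bond order in the IAO basis. Three contacts carry the story, and the place to start is H7 with its two neighbours O6 and C7, together with C2 and Se5. At 5% of the stretch of the path in which the bonds change the electronic energy at B3LYP-D3(BJ)/def2-SVP in the gas phase is 5.1 kcal/mol above the minimum at the reactant end of the path, with H7-O6 at 2.00 Å (bond order 0.06), H7-C7 at 1.11 Å (0.89), C2-Se5 at 2.16 Å (0.75).

Where does the transition state lie? The transition state comes at 55% of the stretch of the path in which the bonds change. How far have the bond changes come at that point? Judged by how far the bond changes have come at the transition state, 48% on average (under 40% early, over 60% late), the transition state is central; the per cent of the stretch says where it lies on the way, which is another measure. How high is the transition state? The calculation gives a 17.7 kcal/mol barrier in electronic energy above the minimum at the reactant end of the path at B3LYP-D3(BJ)/def2-SVP in the gas phase. Beside it stands a 26.1 kcal/mol barrier in electronic energy above the minimum at the reactant end of the path at ωB97M-V/def2-TZVP//B3LYP-D3(BJ)/def2-SVP in the gas phase.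

Do H7-C7 and H7-O6 change one after the other, or together? Along the path H7-C7 and H7-O6 change together. Which of the two has come further at the transition state? H7-C7 and H7-O6 are about equally far along at the transition state. And where along the stretch is C2-Se5 half changed? C2-Se5 is half changed at 55% of the stretch of the path in which the bonds change. Along the path the bonds change in one stage.

The atoms to watch next are again H7, between O6 and C7, and the pair C2 and Se5. At 75% of the stretch of the path in which the bonds change the electronic energy at B3LYP-D3(BJ)/def2-SVP in the gas phase is 7.4 kcal/mol above the minimum at the reactant end of the path, with H7-O6 at 1.00 Å (bond order 0.74), H7-C7 at 1.74 Å (0.12), C2-Se5 at 2.66 Å (0.14).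

The point at 75% of that stretch is not the path's end: its energy stands 11.2 kcal/mol above the minimum at the product end of the path. The step comes out with a reaction energy of -3.8 kcal/mol in electronic energy between the minima at the two ends of the path at B3LYP-D3(BJ)/def2-SVP in the gas phase.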